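`N[C:9](=[CH2:6])/[CH:8]=[O+:4]\[O-:7]`

A: Two bonds have to be made. C9-O7 forms and C6-C8 forms. No bond breaks outright.

B: Show me the atoms in the starting structure.

A: The reactant is `N[C:9](=[CH2:6])/[CH:8]=[O+:4]\[O-:7]`. C9 carries the amino group and a double bond to the methylene carbon C6. C9 is also joined to C8, and C8 is double-bonded to the positively charged O4, which holds the negatively charged O7.

B: And what happens to the two double bonds?

A: C6-C9 drops to a single bond, and C8-O4 drops to a single bond. The product is `N[C:9]12[O:7][O:4][CH:8]1[CH2:6]2`, with two rings that share the bond between C8 and C9. The formal charges on the two oxygens are gone.

B: What do the reacting atoms look like at the saddle point?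

A: They form a ring of five atoms there. The saddle point and the minima on both sides were optimised at B3LYP-D3(BJ)/def2-SVP; every other level is a single point on those structures.

B: Then my questions are these. How high is the barrier, and how far does the number differ from one level to the next?

A: The convention comes before any energy: what follows is electronic energy at B3LYP-D3(BJ)/def2-SVP in the gas phase wherever nothing else is named, with each barrier counted from the minimum at the reactant end of the path.

B: Begin with the dispersion term. What does it do to the barrier?

A: In the calculation, at B3LYP-D3(BJ)/def2-SVP, in electronic energy, the D3(BJ) dispersion term moves the barrier, counted from the minimum at the reactant end of the path, by 0.2 kcal/mol, which counts as about the same.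

B: And the step to the other level?

A: There, set against B3LYP-D3(BJ)/def2-SVP, M06-2X/def2-TZVP//B3LYP-D3(BJ)/def2-SVP lowers the barrier, counted from the minimum at the reactant end of the path, by 3.0 kcal/mol, both in electronic energy in the gas phase.

B: Now the barriers themselves, in that same order of levels.

A: For this ring closure, the barrier in electronic energy above the minimum at the reactant end of the path in the gas phase, always with the saddle point and the minima on both sides as optimised at B3LYP-D3(BJ)/def2-SVP, comes to 43.6 kcal/mol at B3LYP-D3(BJ)/def2-SVP, 43.4 kcal/mol at B3LYP/def2-SVP and 40.6 kcal/mol at M06-2X/def2-TZVP.

B: How does the product minimum stand against the reactant minimum?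

A: The geometry's own level has a reaction energy of 6.0 kcal/mol in electronic energy between the minima at the two ends of the path at B3LYP-D3(BJ)/def2-SVP in the gas phase.

B: With the dispersion term left out?

A: The single points yield a reaction energy of 5.3 kcal/mol in electronic energy between the minima at the two ends of the path at B3LYP/def2-SVP//B3LYP-D3(BJ)/def2-SVP in the gas phase.

B: And the remaining level?

A: The computed value is a reaction energy of -4.1 kcal/mol in electronic energy between the minima at the two ends of the path at M06-2X/def2-TZVP//B3LYP-D3(BJ)/def2-SVP in the gas phase.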